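`C[C:3](C)=[O+:9][O-:2].O=[N+]([O-])c1cccc(C[NH2:1])c1`

Two methyl groups sit on C3 and a methylene group sits on N1 in `C[C:3](C)=[O+:9][O-:2].O=[N+]([O-])c1cccc(C[NH2:1])c1>>C[C:3](C)([O:9][OH:2])[NH:1]Cc1cccc([N+](=O)[O-])c1`. As drawn, from left to right, this step is an addition of an N-H bond across a carbonyl oxide. On the left stand two molecules. The carbonyl oxide is a chain of three heavy atoms, C3, O9 and O2. C3 is double-bonded to O9, O9 carries a formal positive charge and is singly bonded to O2, and O2 ends the chain with a formal negative charge. The second molecule is an amine. Its nitrogen N1 carries two hydrogens, one of them named H1, and its methylene group links N1 to a benzene ring. On that ring stands a nitro group, with one ring carbon between it and the carbon that bears the methylene group. On the right stands one molecule. C3 now has four single bonds: to its two methyl groups, to O9 and to N1. O9 links C3 to O2, and O2 ends in H1, a hydroperoxide group on C3. N1 has three neighbours on this side: C3, the methylene carbon and one hydrogen. Neither O9 nor O2 carries a formal charge here. Two bonds are new, C3-N1 and O2-H1. One bond is gone, N1-H1, and H1 passes from N1 to O2. C3-O9 drops to a single bond. The geometries come from B3LYP-D3(BJ)/def2-SVP and stay the same at both levels; reaction energies are differences between the separate, relaxed molecules of the two sides; all energies are electronic energies in the gas phase. This step's reaction energy is -36.9 kcal/mol at B3LYP/def2-SVP and -42.9 kcal/mol at B3LYP-D3(BJ)/def2-SVP; the shift is -6.0 kcal/mol. For this class (41 counted steps), the same change of level shifts the reaction energy by -6.8 kcal/mol in the median, by -8.6 kcal/mol to -5.0 kcal/mol in eight of ten; among those counted, this step lies inside that span. As to a further step of the class, take 6.8 kcal/mol off the value at B3LYP/def2-SVP, and the result estimates that step's reaction energy at B3LYP-D3(BJ)/def2-SVP, with a margin of 1.8 kcal/mol, as far as that span reaches from the median; such a margin covers the move from one level to the other and says nothing of the error left at the second. For this step the rule yields -36.9 kcal/mol less 6.8 kcal/mol, that is -43.7 kcal/mol; the calculation at B3LYP-D3(BJ)/def2-SVP has -42.9 kcal/mol; the two values lie 0.8 kcal/mol apart, inside the margin; if the 6.8 kcal/mol is left out, the gap comes to 6.0 kcal/mol.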